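In `c1cccc2c1CN(C2)C(c1c(F)c(C(C)C)c(OC[CH:9]=[CH2:6])[c:5]c1O)=O>>c1(c(c(c([c:5]2c1OC[CH:9][CH2:6]2)O)C(N1Cc2ccccc2C1)=O)F)C(C)C`, the reacting ring carbon C5 stands between the carbon bearing the hydroxyl group and the carbon bearing the allyl ether oxygen. On the allyl group, C6 is the terminal methylene and C9 the inner alkene carbon, bonded to the methylene on the ether oxygen. The change drawn is an attack of an aryl radical on an allyl group that makes a six-membered ring. In the drawn product, C6-C5 is the new bond and C6-C9 becomes a single bond.

The forecaster reasoned that an aryl sigma radical would be very reactive and that trading a pi bond for a carbon-carbon sigma bond would release much energy. An early transition state with a long forming bond should result. The forecaster argued that the short tether would make it hard for C5 to reach C6 at a good angle. Frozen rotations in the tether should add an entropy cost on top of the electronic barrier.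

How long is the forming bond at the transition state? The optimised structure has C6-C5 of length 2.33 Å in the transition state, against C6-C5 measuring 1.51 Å at the end of the path. The blind forecast of 2.27 Å for C6-C5 at the transition state proved 0.06 Å too short. The alkene carbons show C6-C9 measuring 1.32 Å at the path's reactant end, C6-C9 measuring 1.34 Å in the transition structure and C6-C9 measuring 1.48 Å at the product end of the path.

What is the barrier? The source of both energies and geometries is a neural network potential, OrbMol v2. Counting starts at the minimum on the reactant side, with gas-phase free energy (298 K, 1 atm, low modes after Grimme). The step has a barrier of 7.1 kcal/mol. The blind guess of 10.0 kcal/mol for the barrier proved 2.9 kcal/mol too high. For the step as a whole, the calculation finds a -40.5 kcal/mol reaction energy, from start to end of the path. The barrier is that of one starting conformer. The potential aims to copy ωB97M-V with def2-TZVPD.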